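How far along its path does the saddle point of this step lie, and does the step go with the others of its class?

Begin with the bonds that have to be made and broken in `CC(C)C/[CH:8]=[CH:7]/[CH2:4][N:6]=[N+:2]=[N-:5]>>CC(C)C[C@@H:8]([CH:7]=[CH2:4])[N:5]=[N+:2]=[N-:6]`: N5-C8 forms and N6-C4 breaks. Those are the one bond gained and the one bond lost as drawn. The reactant is `CC(C)C/C=C/CN=[N+]=[N-]` and the product is `C=C[C@H](CC(C)C)N=[N+]=[N-]`, and the two are isomers. As drawn, from left to right, this step is a [3,3]-sigmatropic shift of an allylic azide (Winstein rearrangement).

Now read the reactant atom by atom. The six reacting atoms stand in one unbranched row: C8, C7, C4, N6, N2, N5. C4 is a methylene carbon, and it carries two hydrogens besides its links to C7 and to N6. C7 carries one hydrogen and is joined to C8 by the drawn double bond. C8 carries one hydrogen and the isobutyl group. That group is attached through its own methylene carbon, and the next carbon out is a methine bearing two methyl groups. The isobutyl group is the one carbon substituent on the reacting atoms, and it stands on C8. In the azide group, N6 is bound to C4, N2 is the central nitrogen with a formal plus charge, and N5 is the terminal nitrogen with a formal minus charge.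

The new bond N5-C8 joins the two ends of that row. In the same step, C4-C7 rises to a double bond and C7-C8 drops to a single bond. N2-N5 and N6-N2 are drawn as double bonds on both sides of the arrow. The formal charges do change places: in the product N5 is the nitrogen bound to carbon, N2 is still central with its plus charge, and N6 is the terminal nitrogen with the minus charge.

The product therefore has C4 as the methylene end of a vinyl group, with C7 as the carbon that joins this group to C8. C8 now bears four different groups: hydrogen, the isobutyl group, the vinyl group and the azide group. It is drawn as a stereocentre.

Counted from the minimum at the reactant end of the path, the energies are electronic, at B3LYP-D3(BJ)/def2-SVP in the gas phase; how far a bond has come is measured by the share made of its change in Wiberg bond order from end to end of the path. 23.9 kcal/mol is the barrier, +2.1 kcal/mol the reaction energy. The saddle point in numbers: N5-C8 2.11 Å (bond order 0.35) and N6-C4 2.13 Å (bond order 0.35). The 47 steps of its class, computed alike, have a median of 53% for how far the two forming and breaking bonds have come at the saddle point, and eight of ten lie between 50% and 54%; here it is 51% on the mean: this step lies at the lower edge of that span, within a point of its end. Halved at the median of their reaction energies, +3.7 kcal/mol, these steps show a median of 50% at the saddle points of the less uphill half and of 54% in the other half: in this class the bonds have come less far at the saddle points of the less uphill steps; this step is of the less uphill half. Three classes computed alike, in the order of their median reaction energies, each with that median and with the median of how far the bonds have come at its saddle points: 59 steps of the kind a 1,3-dipolar cycloaddition of a nitrile oxide to a nitrile: -52.5 kcal/mol, 21%; 165 steps of the kind a [3,3]-sigmatropic rearrangement of an allylic cyanate or thiocyanate to an isocyanate or isothiocyanate: -29.7 kcal/mol, 38%; this step's own class, 47 steps: +3.7 kcal/mol, 53%. In 0 of every 100 steps of this step's class the bond that stands in N5-C8's place is further along at the saddle point than the one in N6-C4's, in 94 the other way round; in 6 the two are level or no call can be made; in this step N6-C4 is the further along. A next step of this step's class has 3 points to allow for around the class's median: eight of ten or more of its steps keep within that; less far the less uphill that next step is.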